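`c1ccc([N+:2](=[CH2:9])[O-:4])cc1.CC[C:8]#[CH:7]`

Begin with what stays the same. Both reactions use the alkyne `C#CCC`, and in both it meets a unit in which C9 is double-bonded to N2 and N2 carries O4, with a formal plus charge on N2 and a formal minus charge on O4. The phenyl reaction is drawn as `c1ccc([N+:2](=[CH2:9])[O-:4])cc1.CC[C:8]#[CH:7]>>CC[C:8]1=[CH:7][O:4][N:2](c2ccccc2)[CH2:9]1`. The cyclopropyl partner is `C=[N+]([O-])C1CC1`, and its reaction is `C1CC1[N+:2](=[CH2:9])[O-:4].CC[C:8]#[CH:7]>>CC[C:8]1=[CH:7][O:4][N:2](C2CC2)[CH2:9]1`. In each, two bonds form: C9-C8, to the alkyne carbon that bears the ethyl group, and O4-C7, to the terminal alkyne carbon. A five-membered ring closes through C8, C7, O4, N2 and C9.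

One thing differs: the group on N2. N2 forms no new bond, but it is bonded to both C9 and O4, so the group stands next to the two atoms that do.

What has to be known, then? How high is the barrier with each group? How long is each forming bond at the saddle point? Where does each step end?

Any energy needs a convention: unless something else is named, barriers are counted from the separated molecules and given in electronic energy, in the gas phase, at ωB97M-V/def2-TZVP//B3LYP-D3(BJ)/def2-SVP. In the calculation, from the phenyl member to the cyclopropyl member the barrier in electronic energy above the separated molecules at ωB97M-V/def2-TZVP//B3LYP-D3(BJ)/def2-SVP in the gas phase goes up by 3.9 kcal/mol, from 12.1 kcal/mol to 16.0 kcal/mol.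

That figure alone says nothing about structure, so the two saddle points have to be inspected bond by bond. Take the bond at C9 and ask how the optimised structures compare: C9-C8 at the transition state of the phenyl member, 2.19 Å, is longer than that bond at the transition state of the cyclopropyl member, 2.14 Å. The same question goes to the bond at O4, the other neighbour of N2: O4-C7 at the transition state of the phenyl member, 2.18 Å, is longer than that bond at the transition state of the cyclopropyl member, 2.13 Å.

Lengths alone leave open how much of each bond's change has happened, and that needs a defined measure: the bond orders are of Wiberg's kind, in the IAO basis, at B3LYP-D3(BJ)/def2-SVP. On that measure, the two members are about the same in the share of its change in bond order that C9-C8 has made and the share of its change in bond order that O4-C7 has made, all at the transition state.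

Where on the path do the saddle points stand? Computed for this pair, the transition state is early in both members.

And the far end of the path, once the ring is closed? Here the reaction energy in electronic energy between the separate, relaxed molecules of the two sides at ωB97M-V/def2-TZVP//B3LYP-D3(BJ)/def2-SVP in the gas phase for the cyclopropyl member, -48.9 kcal/mol, is higher than that for the phenyl member, -51.6 kcal/mol.

One check is still owed: how much hangs on the method used for the energies? The geometry's own method gives a second pair of barriers, and the barrier in electronic energy above the separated molecules at B3LYP-D3(BJ)/def2-SVP in the gas phase for the phenyl member, 6.9 kcal/mol, is lower than that for the cyclopropyl member, 11.1 kcal/mol.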